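I start where the forecaster started, with the drawing: `C/[N:7]=[N+:5](\C)[N-:4]C(=O)C(F)(F)F.C[C:1]#[C:2]CC#N>>C[N:7]1[N:5](C)[N:4](C(=O)C(F)(F)F)[C:2](CC#N)=[C:1]1C`. The first thought on seeing it would be that three nitrogens in a row carry two unlike ends. As drawn, from left to right, this step is a 1,3-dipolar cycloaddition of an azimine to an alkyne. Partner A is `C/[N:7]=[N+:5](\C)[N-:4]C(=O)C(F)(F)F`, which bears N4, N5 and N7, and partner B is `C[C:1]#[C:2]CC#N`, which bears C1 and C2.

I read the drawing once, slowly. N5 stands in the middle of the nitrogen chain. It carries a methyl group and the formal plus charge. N7 is one end of the chain and carries a methyl group. N4 is the other end. It carries the formal minus charge and the trifluoroacetyl group. In partner B the triple bond joins C1 and C2. C1 carries a methyl group. C2 carries the cyanomethyl group. N7-C1 forms and N4-C2 forms. So a ring of five atoms closes: N7, N5, N4, C2, C1. The product draws a double bond between C1 and C2, and the N7-N5 double bond becomes a single bond. The cyano group and the trifluoroacetyl group are drawn alike on both sides.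

Now the forecaster's reasoning, step by step. The forecaster reasoned that the trifluoroacetyl group would spread the charge of N4 onto the carbonyl oxygen. It judged that N7 should be the richer end. The forecaster reasoned that the cyanomethyl group should draw density from C2. It expected the methyl group to make C1 slightly richer. The forecaster concluded that N4 and C2 should make a matched pair, a mistaken inference, since its own ranking makes both the poorer ends and a match joins rich with poor. It expected that supposed match to make N4-C2 the shorter bond at the transition state and N7-C1 the longer one. It pictured the transition state as central between the reactants and the ring. The forecaster reasoned that an alkyne should react sluggishly because its linear carbons must bend. It expected an internal alkyne to add cost. It expected the acyl group to reduce the reactivity of partner A. It guessed the barrier above the complex of the partners from these costs.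

I go to the calculation now, one item at a time. How long are the two new bonds at the saddle point? I take the methyl-bearing end of the chain to begin with. The optimised structure has an N7-C1 distance of 2.14 Å at the transition state. The forecast of 2.32 Å for N7-C1 is 0.18 Å longer than the calculated value. Then I turn to the acylated end, where the calculation has an N4-C2 distance of 2.13 Å. The forecast of 2.18 Å for N4-C2 is 0.05 Å longer than the calculated value and counts as a hit. I want the finished ring beside these two. The path ends with an N7-C1 distance of 1.40 Å at the product end of the path and an N4-C2 distance of 1.44 Å.

Lengths alone leave one question open. How far have the two bonds come? I need bond orders for that. The bond orders are of Wiberg's kind, in the IAO basis and the charges are IAO charges, at B3LYP-D3(BJ)/def2-SVP. The saddle point carries an N7-C1 bond order of 0.35 at the transition state and an N4-C2 bond order of 0.31. N7-C1 has covered 31% of the way to its product bond order, and N4-C2 has covered 32% of the way to its product bond order. On average the two forming bonds stand at 32% of their change in bond order. The blind forecast that the transition state would be central does not hold: this is an early transition state.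

And the two ends relative to each other? At the transition state, N4-C2 and N7-C1 are about equally far along, with a synchronicity of 1.00 at the transition state. Along the path the bonds change in one stage. The bonds already drawn in the partners belong here too. The same structure has an N7-N5 bond order of 1.34 at the transition state, an N5-N4 bond order of 1.21 and a C1-C2 bond order of 2.39.

Energies come next, and I fix the convention before I touch one. Barriers are counted from the complex of the two partners; unless something else is named they are given in free energy (harmonic, 1 M), in the gas phase, at ωB97M-V/def2-TZVP//B3LYP-D3(BJ)/def2-SVP. I begin with the orbitals. Partner A has the HOMO of partner A at -7.0 eV at B3LYP-D3(BJ)/def2-SVP and the LUMO of partner A at -2.3 eV at B3LYP-D3(BJ)/def2-SVP. Partner B has the HOMO of partner B at -7.5 eV at B3LYP-D3(BJ)/def2-SVP and the LUMO of partner B at 0.3 eV at B3LYP-D3(BJ)/def2-SVP. Which pairing lies closer? The gap from the HOMO of partner B to the LUMO of partner A at B3LYP-D3(BJ)/def2-SVP, 5.2 eV, is smaller than the gap from the HOMO of partner A to the LUMO of partner B at B3LYP-D3(BJ)/def2-SVP, 7.3 eV.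

What does each partner pay to reach the saddle point? The electronic distortion energy of partner A at B3LYP-D3(BJ)/def2-SVP in the gas phase, 12.7 kcal/mol, and that of partner B, 13.2 kcal/mol, are about the same. Against that cost the calculation sets an electronic interaction energy of -22.1 kcal/mol between the two distorted partners at the transition state at B3LYP-D3(BJ)/def2-SVP in the gas phase. What about the whole step, from end to end? It comes with a reaction energy of -41.6 kcal/mol in free energy (harmonic, 1 M) between the minima at the two ends of the path at ωB97M-V/def2-TZVP//B3LYP-D3(BJ)/def2-SVP in the gas phase.

One question remains, the height of the pass. One figure for it is a 3.9 kcal/mol barrier in electronic energy above the separated molecules at B3LYP-D3(BJ)/def2-SVP in the gas phase. The figure I commit to is a 24.0 kcal/mol barrier in free energy (harmonic, 1 M) above the complex of the two partners at ωB97M-V/def2-TZVP//B3LYP-D3(BJ)/def2-SVP in the gas phase. The blind forecast of 22.0 kcal/mol for the barrier in free energy (harmonic, 1 M) above the complex of the two partners at ωB97M-V/def2-TZVP//B3LYP-D3(BJ)/def2-SVP in the gas phase lies 2.0 kcal/mol under the calculated value and counts as a hit.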